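Start with the groups as drawn, an acetoxy group at one end of a three-carbon chain and an aryl imine at the other: `C[C:9](=O)[O:1]/[CH:6]=[CH:2]\[CH:5]=[N:4]\c1cccc([N+](=O)[O-])c1>>C[C:9](=O)[N:4](c1cccc([N+](=O)[O-])c1)/[CH:5]=[CH:2]\[CH:6]=[O:1]`.

The step drawn here, read from left to right, is a 1,5-shift of an acyl group from oxygen to nitrogen.

On the left, the backbone of the starting material reads O1, C6, C2, C5, N4, an open chain of five atoms. O1 is the ester oxygen. It is bonded to the acetyl carbon C9 on one side and to the alkene carbon C6 on the other. C9 carries a methyl group and a carbonyl oxygen, and this carbonyl oxygen stays a spectator throughout the step as drawn. C6, C2 and C5 each carry one hydrogen and nothing else beyond the chain. C6 and C2 share a double bond, with O1 and C5 cis across it. C5 and N4 share the imine double bond, with C2 and the aryl group trans across it. N4 carries that aryl group directly: a benzene ring with a nitro group meta to the ring carbon bonded to N4.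

Six bonds change. N4-C9 forms and O1-C9 breaks. C5-C2 rises to a double bond, and so does C6-O1. N4-C5 drops to a single bond, and C2-C6 drops to a single bond as well. Every hydrogen stays on the carbon that holds it, and the methyl group, the benzene ring and the nitro group are untouched, so the two structures are isomers.

New in the product are an amide and an aldehyde: N4 now bears the acetyl group, the aryl group and C5, O1 is the aldehyde oxygen on C6, and N4 and C6 stand cis across the new double bond.

B3LYP-D3(BJ)/def2-SVP for energies, geometries and harmonic frequencies alike, an ideal gas at 298.15 K and 1 atm; in this class one molecule passes through the saddle point, and barriers count from the reactant at its lowest located minimum.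

The Gibbs free energy of activation is the electronic barrier plus the changes in zero-point energy and thermal enthalpy, plus the entropy term, which is minus the temperature times the change in entropy.

The barrier goes from 14.1 kcal/mol in electronic energy to 16.2 kcal/mol in free energy: by +2.1 kcal/mol.

One molecule keeps its translation and nearly all its rotation: the entropy term alone comes to +3.0 kcal/mol.

Over 96 counted reactions of the class: a median of +2.0 kcal/mol, +1.2 kcal/mol to +2.5 kcal/mol for four in five; here it lies inside that range.

A margin of 0.8 kcal/mol around the electronic barrier plus 2.0 kcal/mol took in at least four in five of these reactions: keep it for a further reaction.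

Here: 16.1 kcal/mol by the sum, 16.2 kcal/mol by the calculation: 0.1 kcal/mol apart, inside the margin.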